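On the left of `COC(OC)[C@H:8]1[O:1][O:5][O:2][CH2:3]1>>[O:2]=[CH2:3].COC(OC)/[CH:8]=[O+:1]\[O-:5]`, C8 carries one hydrogen and a dimethoxymethyl group, a carbon with two methoxy groups on it, and C3 is a methylene end. C8 is drawn as a stereocentre.

The step drawn here, read from left to right, is a cycloreversion of a primary ozonide to a carbonyl oxide and a carbonyl compound.

What is the molecule on the left? It is a five-membered ring of two carbons and three oxygens, the oxygens bonded in an unbroken chain. In that chain O5 stands in the middle, with O1 bonded to C8 and O2 bonded to C3, and the two carbons are bonded to each other.

What stands on the right? There are two separate molecules. One is formaldehyde, `[CH2:3]=[O:2]`, with O2 and C3 as its two heavy atoms. The other is the carbonyl oxide `COC(/[CH:8]=[O+:1]\[O-:5])OC`, a chain of C8, O1 and O5 in which O1 bears a positive formal charge and the terminal O5 a negative one.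

Which bonds are gone, and which are new? C8-C3 breaks, and O5-O2 breaks. C8-O1 rises to a double bond, and O2-C3 rises to a double bond. Neither molecule on the right holds a bond between two atoms that were unbonded in the ring.

By reaction energy is meant the difference between the separate, relaxed molecules of the two sides; the energies are electronic, in the gas phase; both levels are run on one set of geometries, from B3LYP-D3(BJ)/def2-SVP.

The reaction energy of this step is 9.0 kcal/mol at B3LYP-D3(BJ)/def2-SVP, 3.6 kcal/mol at B3LYP-D3(BJ)/def2-TZVP: a shift of -5.4 kcal/mol.

In this class, with 31 steps counted, the same change of level shifts the reaction energy by -5.3 kcal/mol in the median, by -6.1 kcal/mol to -4.4 kcal/mol in eight of ten; this step is among those counted and lies inside that span.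

With a further step of this class in hand, the estimate of the reaction energy at B3LYP-D3(BJ)/def2-TZVP is the value at B3LYP-D3(BJ)/def2-SVP less 5.3 kcal/mol, with a margin of 0.9 kcal/mol (how far the span above reaches from its median); the margin tells how well the one level can stand in for the other in this class, not how accurate either is.

This step by the rule: 9.0 kcal/mol less 5.3 kcal/mol comes to 3.7 kcal/mol; the value computed at B3LYP-D3(BJ)/def2-TZVP is 3.6 kcal/mol, a gap of 0.1 kcal/mol, inside the margin.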